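Exam question: for the step drawn below, which bonds change, where does the transition state lie, how high is the barrier, and what does the reaction energy come to?

The step as drawn is `CC[C:7]#[N+:9][CH2-:4].C/[CH:5]=[CH:3]/C1OCCO1>>CC[C:7]1=[N:9][CH2:4][C@H:3](C2OCCO2)[C@H:5]1C`. As drawn, from left to right, this step is a 1,3-dipolar cycloaddition of a nitrile ylide to an alkene. In the nitrile ylide, C7 carries an ethyl group and stands in a triple bond to N9, which has the formal positive charge. N9 is also joined to C4, a methylene end with the formal negative charge. In the alkene, C5 carries a methyl group and C3 a ring substituent, and each of these two carbon atoms holds one hydrogen. That substituent is a five-membered ring with two oxygen atoms, attached through the carbon that stands between them. The double bond is drawn with the methyl group and the ring substituent on opposite sides.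

Reading the two sides against each other, two bonds form, C7-C5 and C4-C3. C5-C3 drops to a single bond. The ring closed by the new bonds runs through C7, N9, C4, C3 and C5. On the right-hand side the triple bond between carbon and nitrogen is drawn as a double bond, and neither formal charge remains. The ethyl group stays on C7, the methyl group on C5 and the ring substituent on C3, and C3 and C5 are drawn as stereocentres.

One convention comes next: unless the sentence names something else, read every energy as electronic energy at B3LYP-D3(BJ)/def2-SVP in the gas phase and every barrier as measured from the complex of the two partners. For the bonds, by bond order is meant the Wiberg bond order in the IAO basis, by charge the IAO charge.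

Where does the transition state lie? The transition state lies at 39% of the stretch of the path in which the bonds change. For the pairs C7 and C5, C4 and C3, at 39% of the stretch of the path in which the bonds change, the electronic energy at B3LYP-D3(BJ)/def2-SVP in the gas phase is 9.8 kcal/mol above the complex of the two partners, with C7-C5 at 2.41 Å (bond order 0.24), C4-C3 at 2.53 Å (0.21). Is this transition state early or late? Early or late is judged here by the bond orders: on average the two forming bonds have come 23% of their way at the transition state (early under 40%, late over 60%), which makes it early; the place on the way, in per cent of the stretch, is a second measure. How high is the barrier? The step has a barrier of 9.8 kcal/mol in electronic energy above the complex of the two partners at B3LYP-D3(BJ)/def2-SVP in the gas phase. Beside it stands a barrier of 11.1 kcal/mol in electronic energy above the complex of the two partners at ωB97M-V/def2-TZVP//B3LYP-D3(BJ)/def2-SVP in the gas phase. The path runs in one stage.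

Then, for C7-C5 and C4-C3, at 99% of the stretch of the path in which the bonds change, the electronic energy at B3LYP-D3(BJ)/def2-SVP in the gas phase is 45.1 kcal/mol below the complex of the two partners, with C7-C5 at 1.72 Å (bond order 0.91), C4-C3 at 1.65 Å (0.94). Note that the point at 99% of that stretch is not the path's end: its energy stands 21.4 kcal/mol above the minimum at the product end of the path. The step has a reaction energy that comes to -66.5 kcal/mol in electronic energy between the minima at the two ends of the path at B3LYP-D3(BJ)/def2-SVP in the gas phase. B3LYP-D3(BJ)/def2-SVP puts this step's reaction energy too high: on the same geometries ωB97M-V/def2-TZVP gives -74.4 kcal/mol.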